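How high is the barrier that the joined rings of this molecule must cross to pass through a common plane? The drawing is `n1c(S)n(CC=C)c(n1)-c1ccc([NH:2][c:4]2[c:8]([cH:5]ccc2)-[c:1]2[n:6]([CH2:9]C=C)c(S)n[n:3]2)cc1`. Its moving part is the bond C8-C1, which joins a benzene ring to a triazole ring. What happens here is a rotation around the bond linking two aromatic rings, by way of the flat form. Start and end share a single drawing, and no bond is made or broken. The triazole ring holds a sulfanyl group on the carbon beside N6, and H9 belongs to the allyl chain. Beyond N2 lies another benzene ring, and its opposite carbon bears a further triazole ring with its own allyl and sulfanyl groups. Around C8-C1, N6 bears a methylene carbon, N3 is bare, C4 bears a nitrogen substituent and C5 bears a hydrogen. Going through the plane brings C4 past N3 and C5 past N6. Behind both geometries and energies stands a neural network potential named OrbMol v2.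

A forecaster saw a busy and a quiet side on each ring. The flat form seemed the favourable one, for it paired the amine with the bare nitrogen. The hydrogen on N2 appeared able to reach N3 and complete a hydrogen-bonded ring, while conjugation between the rings also pulled toward the plane. The only real clash was placed between H5 and the methylene on N6, a mild contact that the allyl group could ease by turning. A twisted minimum was therefore expected, though less twisted than in an ordinary biaryl with ortho groups, since the hydrogen bond drew the rings together while that contact pushed them apart. Passage through the plane seemed to keep and even strengthen the hydrogen bond and to gain conjugation, offsetting much of the cost. With slight in-plane bending at C8 and C1 relieving still more, the barrier was judged small.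

Values are gas-phase electronic energy, counted from the starting form. The passage costs a barrier of 11.8 kcal/mol. A single initial conformer underlies the barrier. The end lies 2.0 kcal/mol above the start, which leaves 9.8 kcal/mol for the reverse step. The passage with C4 facing N6 was not computed. Set against the forecast, the guess for the barrier, 2.5 kcal/mol, turned out 9.3 kcal/mol too low. The geometry comes next. At the transition state the angle between the two ring planes comes to 1°; it is about 60° in the form it leaves and about 55° in the form it reaches. The guess for the twist at the start, 40°, lay about 20° too narrow. The torsion C4-C8-C1-N6 measures 179° at the saddle. Where C4 passes N3, N2···N3 closes to 2.77 Å in the transition structure. Where C5 passes N6, the nearest approach is H5···H9 at 1.91 Å. In the form it leaves C8-C1 is 1.47 Å, at the transition state 1.48 Å, in the form it reaches 1.47 Å, and the angle C4-C8-C1 keeps the value 122° from start to end. The potential imitates ωB97M-V/def2-TZVPD.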